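Bonds to make in `CO/[C:9]([CH:4]=[CH2:1])=[CH:5]\CCC/[CH:3]=[CH:7]/F>>CO[C:9]1=[CH:4][CH2:1][C@H:7](F)[C@H:3]2CCC[C@H:5]12`: C1-C7 and C5-C3. No bond has to break outright. C1-C4, C9-C5 and C7-C3 each drop to a single bond, and C4-C9 rises to a double bond.

The step drawn here, read from left to right, is an intramolecular Diels-Alder reaction.

Reading the reactant atom by atom: C9 carries the methoxy group. It is double-bonded to C5 and single-bonded to C4, and C4 is double-bonded to the terminal carbon C1. That makes C1, C4, C9 and C5 a run of four carbons with two double bonds in it. C5 is tied through a chain of three methylene groups to C3. C3 is double-bonded to C7, and C7 carries the fluorine. The new bonds join C1 to C7 and C5 to C3, so a ring closes through C1, C4, C9, C5, C3 and C7. The methylene chain stays in place between C5 and C3, so a second ring closes there. The product as drawn holds a six-membered ring and a five-membered ring sharing one bond, with the methoxy group on a ring double bond and the fluorine on a ring carbon.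

Conventions for these notes. Unless something else is named, barriers are counted from the minimum at the reactant end of the path and given in electronic energy, in the gas phase, at B3LYP-D3(BJ)/def2-SVP. For the bonds, bond orders are Wiberg bond orders in the IAO basis.

Now the path itself, with eyes on C1-C7 and C5-C3. 27% into the stretch of the path in which the bonds change, the electronic energy at B3LYP-D3(BJ)/def2-SVP in the gas phase stands at 22.0 kcal/mol above the minimum at the reactant end of the path; C1-C7 is 2.44 Å long (bond order 0.17), C5-C3 is 2.37 Å long (0.18).

Where does the transition state lie? The transition state is reached at 40% of the stretch of the path in which the bonds change.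

How high is that point? The calculation gives a 24.1 kcal/mol barrier in electronic energy above the minimum at the reactant end of the path at B3LYP-D3(BJ)/def2-SVP in the gas phase. Beside that number stands a 28.4 kcal/mol barrier in electronic energy above the minimum at the reactant end of the path at ωB97M-V/def2-TZVP//B3LYP-D3(BJ)/def2-SVP in the gas phase.

How far have the forming bonds C1-C7 and C5-C3 come at the transition state? At the transition state the two forming bonds stand, on average, at 33% of their change in bond order; under 40% counts as early and over 60% as late, so it is early; the per cent of the stretch measures something else, the place on the way. Along the path the bonds change in one stage. In the calculation the ring fusion at the transition state is trans.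

Back to C1-C7 and C5-C3, the two forming bonds. 76% into the stretch of the path in which the bonds change, the electronic energy at B3LYP-D3(BJ)/def2-SVP in the gas phase stands at 1.9 kcal/mol above the minimum at the reactant end of the path; C1-C7 is 1.89 Å long (bond order 0.82), C5-C3 is 1.91 Å long (0.78).

The path goes on beyond the point at 76% of that stretch: the energy there is still 42.4 kcal/mol above the minimum at the product end of the path. The step as a whole has a reaction energy of -40.5 kcal/mol in electronic energy between the minima at the two ends of the path at B3LYP-D3(BJ)/def2-SVP in the gas phase.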